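What happens to the atoms, one bond at a time, when this ketene meets this alkyne?

Let us take it slowly, and begin at the reactant end of the path, with the reaction as drawn: `O=[C:6]=[C:9](Cl)Cl.N#CC[C:7]#[CH:3]>>N#CC[C:7]1=[CH:3][C:9](Cl)(Cl)[C:6]1=O`. The step drawn here, read from left to right, is a [2+2] cycloaddition of a ketene with an alkyne to a cyclobutenone.

Take the drawing one side at a time. In `O=[C:6]=[C:9](Cl)Cl`, C6 carries the oxygen and is double-bonded to C9, and C9 holds the two chlorine atoms. In `N#CC[C:7]#[CH:3]`, C7 and C3 are the two alkyne carbons: C3 carries the hydrogen, and C7 carries a methylene group with the cyano group on it.

Now the right-hand side. Two bonds form, C9-C3 and C6-C7. C9-C3 joins the carbon with the two chlorine atoms to the alkyne carbon with the hydrogen, and C6-C7 joins the central carbon of the ketene to the alkyne carbon with the side chain. C9-C6 drops to a single bond, and C7-C3 drops to a double bond. The product `N#CC[C:7]1=[CH:3][C:9](Cl)(Cl)[C:6]1=O` has a four-membered ring as drawn. The hydrogen stays on C3, the chlorine atoms stay on C9, and the oxygen stays on C6 as a ring carbonyl group.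

Two things are open as we walk along the path: where the transition state lies, and how the two new bonds change relative to each other. For the numbers ahead, energies are given in electronic energy at B3LYP-D3(BJ)/def2-SVP in the gas phase and a barrier is counted from the complex of the two partners, unless something else is named. Also, the bond orders are of Wiberg's kind, in the IAO basis.

Start with the distances C9-C3 and C6-C7: at 1% of the stretch of the path in which the bonds change, the electronic energy at B3LYP-D3(BJ)/def2-SVP in the gas phase is 13.7 kcal/mol above the complex of the two partners, with C9-C3 at 2.98 Å (bond order 0.01), C6-C7 at 2.34 Å (0.10).

Where does the transition state lie? 17% of the stretch of the path in which the bonds change lies before the transition state. The two forming bonds have made 31% of their change in bond order at the transition state, on average: by that measure (under 40% early, over 60% late) it is early; where it lies on the way, in per cent of the stretch, is another measure. The climb to that saddle point comes out as a 20.5 kcal/mol barrier at B3LYP-D3(BJ)/def2-SVP in the gas phase, in electronic energy, above the complex of the two partners. Beside it, the calculation gives a 24.3 kcal/mol barrier at ωB97M-V/def2-TZVP//B3LYP-D3(BJ)/def2-SVP in the gas phase, in electronic energy, above the complex of the two partners.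

Which of the two new bonds has come further at that saddle point? C6-C7 is further along than C9-C3 at the transition state.

And do C6-C7 and C9-C3 change together or one after the other? Along the path C6-C7 changes before C9-C3. In terms of the stretch, C6-C7 has made half of its change by 17% of the stretch of the path in which the bonds change, and C9-C3 has made half of its change by 70% of that stretch. The path has a single stage.

Now look at C9-C3 and C6-C7 once more: at 99% of the stretch of the path in which the bonds change, the electronic energy at B3LYP-D3(BJ)/def2-SVP in the gas phase is 11.1 kcal/mol below the complex of the two partners, with C9-C3 at 1.62 Å (bond order 0.93), C6-C7 at 1.48 Å (0.97). The path goes on beyond the point at 99% of that stretch: the energy there is still 41.0 kcal/mol above the minimum at the product end of the path. The calculation gives a reaction energy of -52.1 kcal/mol at B3LYP-D3(BJ)/def2-SVP in the gas phase, in electronic energy, between the minima at the two ends of the path.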